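The drawing `CC[C:4]#[N+:8][CH-:1][C:7](C(F)(F)F)=[O:5]>>CC[c:4]1[n:8][cH:1][c:7](C(F)(F)F)[o:5]1` puts an ethyl group on C4 and a trifluoromethyl group on C7, and C7 also carries O5. Between these two carbons stand N8, with its formal positive charge, and C1, with its formal negative charge and a single hydrogen. As drawn, from left to right, this step is a ring closure of a C-acyl nitrile ylide to an oxazole.

Which bonds have to change? The product is a five-membered ring. C4-O5 is the new bond, and it closes that ring; no bond breaks as drawn. C4-N8 is drawn triple on the left and becomes part of the ring on the right. C1-C7 gains double-bond character, and C7-O5 drops to a single bond.

By bond order is meant the Wiberg bond order in the IAO basis, by charge the IAO charge, at B3LYP-D3(BJ)/def2-SVP. With that settled, how far has the new bond come at the saddle point, and where does the saddle point lie between the two ends of the path?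

The calculation has C4-O5 measuring 2.57 Å at the transition state and a C4-O5 bond order of 0.16. The closed ring has C4-O5 measuring 1.36 Å at the product end of the path. C4-O5 stands at 7% of its change in bond order at the transition state. The saddle point is early.

What of the other bonds on the way round the ring? The optimised structure shows a C1-C7 bond order of 1.29 at the transition state, a C4-N8 bond order of 2.32 and a C7-O5 bond order of 1.59.

Which end of the new bond carries which charge, and does either shift as the two atoms meet? On the carbon end, the calculation places a charge of 0.13 e on C4 at the reactant end of the path beside a charge of 0.22 e on C4 at the transition state. The oxygen end carries a charge of -0.46 e on O5 at the reactant end of the path beside a charge of -0.49 e on O5 at the transition state.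

That leaves the energy. How high is the climb to the saddle point, and where does the step end? What follows is free energy (harmonic, 1 atm) at ωB97M-V/def2-TZVP on geometries from B3LYP-D3(BJ)/def2-SVP in the gas phase, with each barrier counted from the minimum at the reactant end of the path, wherever nothing else is named. In the calculation, the climb comes out as a barrier of 0.6 kcal/mol at ωB97M-V/def2-TZVP//B3LYP-D3(BJ)/def2-SVP in the gas phase, in free energy (harmonic, 1 atm), above the minimum at the reactant end of the path. Ring closure ends the step with a -42.0 kcal/mol reaction energy at ωB97M-V/def2-TZVP//B3LYP-D3(BJ)/def2-SVP in the gas phase, in free energy (harmonic, 1 atm), between the minima at the two ends of the path.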